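`Brc1ccc([C:6]([CH:2]=[C:10]=[O:1])=[O:5])cc1.[CH:3]#[CH:4]>>Brc1ccc(-[c:6]2[cH:2][c:10](=[O:1])[cH:4][cH:3][o:5]2)cc1`

`CC(=O)OC[C:6](=[O:5])[CH:2]=[C:10]=[O:1].[CH:3]#[CH:4]>>CC(=O)OC[c:6]1[o:5][cH:3][cH:4][c:10](=[O:1])[cH:2]1`

One class holds both reactions shown: taken from left to right as drawn, either one is a [4+2] cycloaddition of an alpha-oxoketene with an alkyne to a 4H-pyran-4-one.

The 4-bromophenyl member and the acetoxymethyl member have the same alkyne on the left-hand side: ethyne, with its triple bond C3-C4. Beside it stands an alpha-oxoketene in each case, in which the ketene carbon C10 carries O1 and is double-bonded to C2, and C2 is joined to the carbonyl carbon C6, which carries O5. Each right-hand side is one molecule with a six-membered ring. That ring runs through O5, C3, C4, C10, C2 and C6, with O1 outside it on C10. Written with localised double bonds, the right-hand side has two bonds that the left-hand side lacks: O5-C3 forms, and C10-C4 forms. No pair of atoms loses its connection. O5-C6 drops to a single bond, C2-C10 drops to a single bond, C3-C4 goes from triple to double, and C6-C2 rises to a double bond. The one group that is changed stands on C6: 4-bromophenyl in the one member, acetoxymethyl in the other. On the left-hand side it sits on the carbonyl carbon, on the right-hand side on the ring carbon between O5 and C2. On both sides C6 is itself an atom whose bonds change, and it neighbours O5, an end of the bond O5-C3.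

The structures of reactants and products were optimised once, at B3LYP-D3(BJ)/def2-SVP, and both levels use them; lower means more negative or less positive, and a lower member is named only where the two differ by more than 1.0 kcal/mol; right-hand side less left-hand side, taken between the separate, relaxed molecules of the two sides: that is either member's reaction energy; gas phase and electronic energy are common to the four reaction energies.

The 4-bromophenyl member has a reaction energy of -64.3 kcal/mol at B3LYP-D3(BJ)/def2-SVP, the acetoxymethyl member one of -61.4 kcal/mol: a difference of 2.9 kcal/mol, and the 4-bromophenyl member lies lower.

Taken at ωB97M-V/def2-TZVP, the reaction energy is -56.9 kcal/mol in the 4-bromophenyl member's case and -56.4 kcal/mol in the acetoxymethyl member's: a difference of 0.5 kcal/mol, too close to call.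

Subtracting the 4-bromophenyl member's reaction energy from the acetoxymethyl member's gives the energy of a formal exchange: the acetoxymethyl member's reaction forwards, the 4-bromophenyl member's backwards.

Between B3LYP-D3(BJ)/def2-SVP and ωB97M-V/def2-TZVP the shifts in reaction energy are +7.4 kcal/mol for the 4-bromophenyl member, +5.0 kcal/mol for the acetoxymethyl member; the difference reads +2.9 kcal/mol at B3LYP-D3(BJ)/def2-SVP and +0.5 kcal/mol at ωB97M-V/def2-TZVP and so changes by 2.4 kcal/mol.

For this class the count runs over 333 pairs, which draw on 229 reactions: signs aside, the median is 6.0 kcal/mol for a reaction energy's shift and 0.6 kcal/mol for a difference's change, and 1.4 kcal/mol bounds the change in eight pairs out of ten; for the 217 pairs that can be ranked at B3LYP-D3(BJ)/def2-SVP, the ranking at ωB97M-V/def2-TZVP is the same in 194, reversed in none and too close to call in 23; that count includes this pair.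

Given a further pair from this class, the difference at B3LYP-D3(BJ)/def2-SVP serves as the estimate at ωB97M-V/def2-TZVP, to within 1.4 kcal/mol eight times out of ten; of the 217 ranked pairs the ranking survives in 194; single reaction energies are shifted at least twice as much, 6.0 kcal/mol against 0.6 kcal/mol in the median; whether either level is right in itself, these counts do not say.

In this pair the difference changes by 2.4 kcal/mol, outside the rule's 1.4 kcal/mol; at B3LYP-D3(BJ)/def2-SVP the lower reaction energy belongs to the 4-bromophenyl member; at ωB97M-V/def2-TZVP the call is too close.

How often such an estimate holds was counted on some computed cases of the class; for further cases it may hold less often.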